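Read the groups off the drawing of this step: `O/[CH:7]=[C:2](\[NH2:1])[CH:9](O)O>>O[CH:7]([C-:2]=[NH2+:1])[CH:9](O)O`. By its class are meant the steps of two public data sets, computed anew, that share its pattern of bonds formed, broken and changed in order between the same elements. On the left stands an open chain of three carbons with no formal charge on any atom. C7 and C2 share a carbon-carbon double bond. C7 carries a hydroxyl group and a hydrogen. C2 carries no hydrogen: its substituents are the amino group, with nitrogen N1, and the carbon C9. C9 is a saturated carbon with two hydroxyl groups and a hydrogen on it. C9 and C7 have no bond between them in this structure; C2 links them. The right side has the same atoms in the same count, so the step is an isomerisation: no atom enters or leaves, and every hydrogen stays on the atom that held it. The three oxygens stay in place too, one on C7 and two on C9.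

For a synthetic chemist, the change is a new address for C9. The C9-C2 bond breaks and the C9-C7 bond forms, and C9 takes its two hydroxyl groups and its hydrogen with it. C2-C7 drops to a single bond, and C2-N1 rises to a double bond. At the saddle point C2, C7 and C9 form a three-membered ring, with C2-N1 outside it. In the product C7 is the middle carbon of the chain, with C9, C2, its hydroxyl group and its hydrogen on four single bonds. C2 now has just two neighbours, C7 and N1, and bears a formal negative charge, while N1 bears a formal positive charge.

Gas phase, electronic energies, barriers from the minimum at the reactant end of the path; the geometries come from B3LYP-D3(BJ)/def2-SVP. -0.6 kcal/mol: by so much this step's barrier moves from M06-2X/def2-TZVP, 69.4 kcal/mol, to ωB97M-V/def2-TZVP, 68.8 kcal/mol. In its class, 116 steps computed alike, the same change comes to -0.3 kcal/mol in the median and to between -1.1 kcal/mol and +0.6 kcal/mol in eight of ten: this step lies inside that span. Between M06-2X/def2-TZVP and ωB97M-V/def2-TZVP the class's median move is small, -0.3 kcal/mol: on a next step of this class computed alike it is the allowance that counts: 0.9 kcal/mol around the barrier at M06-2X/def2-TZVP with the median added, as in eight of ten or more of these steps. For this step too the sum came within the allowance: 69.1 kcal/mol, 0.3 kcal/mol from its barrier at ωB97M-V/def2-TZVP; taken as it is, the barrier at M06-2X/def2-TZVP misses that at ωB97M-V/def2-TZVP by 0.6 kcal/mol; this step is one of the 116 steps counted.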